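Two bonds have to be made and one broken in the reaction `C=N[C:4](=[O:9])[CH:3](O)[CH:8]=C>>C=N[C:4]1([CH:8]=C)[O:9][CH:3]1O`. C4-C8 forms, C3-O9 forms, C3-C8 breaks, and C4-O9 drops to a single bond. A class here gathers steps in which the same bonds change; in this step a carbon-carbon bond forms, a carbon-oxygen bond forms, a carbon-carbon bond breaks and a carbon-oxygen double bond becomes a single bond; its fellow members are steps that start from one molecule, from two public data sets, recomputed here. For the class it counts which bonds change and which of them share an atom, nothing else in the molecule; no member has more than 10 non-hydrogen atoms. The reactant is an open chain with no ring. C4 is a carbonyl carbon: it carries O9 in a double bond, a nitrogen that is itself doubly bonded to a methylene end, and C3. C3 is a saturated carbon bearing a hydroxyl group, one hydrogen and C8. C8 is the inner carbon of a vinyl group, with one hydrogen of its own and a double bond to a terminal methylene. The vinyl group passes from C3 to C4. At the saddle point the reacting atoms C3, C4, C8 and O9 form a ring of four atoms. New in the product is a three-membered ring of C3, C4 and O9. On that ring, C4 bears the vinyl group and the nitrogen with its methylene end, and C3 bears the hydroxyl group and its hydrogen. In this class one molecule passes through the saddle point; level, geometries and harmonic frequencies: B3LYP-D3(BJ)/def2-SVP, gas phase; both barriers count from the minimum at the reactant end of the path. The energy that vibrations keep at absolute zero, the zero-point energy, differs between starting point and saddle point: that difference is added to the electronic barrier. For this step the calculation gives 71.5 kcal/mol in electronic energy and 69.7 kcal/mol with zero-point energy: its correction is -1.8 kcal/mol. 118 steps of the class are counted: their median correction is -2.3 kcal/mol, and four of five run from -3.8 kcal/mol to -1.5 kcal/mol; this step's correction lies inside that range. With 2.3 kcal/mol taken off, the electronic barrier met the barrier with zero-point energy within 1.5 kcal/mol in at least four of five counted steps; the same serves for a further step of the class. What the median correction gives here, 69.2 kcal/mol, misses the computed 69.7 kcal/mol by 0.5 kcal/mol: inside the margin.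

How often such an estimate holds was counted on some computed cases of the class; for further cases it may hold less often.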